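`CC(=O)/[CH:5]=[N+:2](/C)[O-:7].CO[C:3]#[C:6]C`

The ring of reacting atoms at the saddle point counts five atoms: C5, N2, O7, C3 and C6. The reaction as drawn, with these atoms labelled, is `CC(=O)/[CH:5]=[N+:2](/C)[O-:7].CO[C:3]#[C:6]C>>CO[C:3]1=[C:6](C)[C@@H:5](C(C)=O)[N:2](C)[O:7]1`. As drawn, from left to right, this step is a 1,3-dipolar cycloaddition of a nitrone to an alkyne.

The nitrone is `CC(=O)/[CH:5]=[N+:2](/C)[O-:7]`. Its three reacting atoms form a chain that runs from C5 through N2 to O7. C5 is joined to N2 by a double bond. N2 carries the formal positive charge, and O7, bonded to N2 alone, carries the formal negative charge. C5 bears one hydrogen and an acetyl group, attached through its carbonyl carbon. N2 bears a methyl group as its third substituent. The alkyne is `CO[C:3]#[C:6]C`. Its two reacting atoms, C3 and C6, are the ends of the triple bond. C3 bears a methoxy group, attached through its oxygen, and C6 bears a methyl group, so the two ends of the triple bond carry different groups.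

Two bonds form in this step. C5-C6 joins the carbon end of the nitrone to the alkyne carbon that bears the methyl group. O7-C3 joins the oxygen end of the nitrone to the alkyne carbon that bears the methoxy group. C5-N2 drops to a single bond, and C6-C3 drops to a double bond. N2-O7 is drawn as a single bond on both sides of the reaction. The product is `CO[C:3]1=[C:6](C)[C@@H:5](C(C)=O)[N:2](C)[O:7]1`, drawn with no formal charges. Its ring runs from O7 to C3, on to C6, C5 and N2, and back to O7. In this ring C3 still bears the methoxy group and C6 the methyl group, and these two atoms share the ring's double bond. C5 bears the hydrogen and the acetyl group and stands between C6 and N2; it is drawn with a defined configuration. N2 still bears its methyl group. At the saddle point of this step, the carbonyl of the acetyl group is turned s-trans to the reacting C5-N2 double bond.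

At B3LYP-D3(BJ)/def2-SVP in the gas phase: electronic energies, counted from the complex of the two partners; a bond's progress is the share made of its change in Wiberg bond order between the path's two ends. 15.9 kcal/mol up to the saddle point, -45.3 kcal/mol from end to end of the path. The saddle point in numbers: C5-C6 2.22 Å (bond order 0.30) and O7-C3 2.18 Å (bond order 0.27). The 223 steps of its class, computed alike, have a median of 31% for how far the two forming bonds have come at the saddle point, and eight of ten lie between 28% and 33%; here it is 28% on the mean: this step lies at the lower edge of that span, within a point of its end. These steps split at their median reaction energy, -43.3 kcal/mol: the more downhill half has its saddle points at a median of 29%, the other half at 32%: in this class the bonds have come less far at the saddle points of the more downhill steps; this step is of the more downhill half. Three classes computed alike, in the order of their median reaction energies, each with that median and with the median of how far the bonds have come at its saddle points: this step's class, 223 steps: -43.3 kcal/mol, 31%; a 1,3-dipolar cycloaddition of an azimine to an alkene, 45 steps: -26.9 kcal/mol, 39%; a 1,3-dipolar cycloaddition of nitrous oxide to an alkene, 71 steps: +0.9 kcal/mol, 42%. On a next step of this step's class allow for 3 points to either side of the class's median: eight of ten or more of its steps lie within that; less far the more downhill that next step is. At the more reliable ωB97M-V/def2-TZVP the median reaction energy for the 1,3-dipolar cycloaddition of nitrous oxide to an alkene would be about -5 kcal/mol in place of +0.9 kcal/mol, so over half of the steps counted for it are downhill, not uphill.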